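`O[C:1](C[C:6](O)(O)[CH2:2][OH:5])=[O:4]`

A carboxylic acid group, with C1 at its centre and O4 as its carbonyl oxygen, stands on one side of a methylene group, and C6, with two hydroxyl groups and a hydroxymethyl group made up of C2, O5 and H5, stands on the other, in the reaction `O[C:1](C[C:6](O)(O)[CH2:2][OH:5])=[O:4]>>O[C:1]1([OH:4])C[C:6]1(O)O.[O:5]=[CH2:2]`. A carbon-carbon bond forms, a hydrogen-oxygen bond forms, a carbon-carbon bond breaks, a hydrogen-oxygen bond breaks, a carbon-oxygen single bond becomes a double bond and a carbon-oxygen double bond becomes a single bond: this pattern the step shares with the other members of its class, steps that start from one molecule, all from two public data sets, all recomputed alike. In the steps of one class the same bonds change and the same ones share an atom; the members have at most 10 non-hydrogen atoms. The reactant is a chain of four carbons, C1, the methylene carbon, C6 and C2; the products are `O[C:1]1([OH:4])C[C:6]1(O)O`, a cyclopropane, and `[CH2:2]=[O:5]`, formaldehyde. C6-C2 breaks, and C2 leaves the chain with O5. O5-H5 breaks, and C2-O5 rises to a double bond. H5 arrives on the carbonyl oxygen: O4-H5 forms, and C1-O4 drops to a single bond. C6-C1 forms between the two carbons that flank the methylene group. At the saddle point the reacting atoms C1, O4, H5, O5, C2 and C6 form a ring of six atoms. New in the cyclopropane is the three-membered ring of C1, C6 and the methylene carbon, where C1 now bears two hydroxyl groups and C6 has C1 in the place of C2. Geometries from B3LYP-D3(BJ)/def2-SVP; on them electronic energies in the gas phase, barriers from the minimum at the reactant end of the path. Between B3LYP-D3(BJ)/def2-SVP and ωB97M-V/def2-TZVP this step's barrier moves by +6.4 kcal/mol: from 79.6 kcal/mol to 86.0 kcal/mol. For that change the class's median is +4.3 kcal/mol over 178 steps computed alike; eight of ten lie between +1.9 kcal/mol and +7.0 kcal/mol; this step lies inside that span. Take the barrier at B3LYP-D3(BJ)/def2-SVP of a next step computed alike and add the median of its class; the barrier at ωB97M-V/def2-TZVP should lie within 2.7 kcal/mol of that: eight of ten or more of the counted steps lay inside. With nothing added this step's barrier at B3LYP-D3(BJ)/def2-SVP lies 6.4 kcal/mol from the one at ωB97M-V/def2-TZVP; the class's median brings it to 83.9 kcal/mol, which is 2.1 kcal/mol off: within the allowance. This step belongs to the 178 steps counted.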